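`c1ccc([C:3]#[N+:1][CH2-:8])cc1.C[C@H](Br)[CH:6]=[O:7]`

Start with what you can read off the drawing, everyone. In the one molecule a phenyl ring sits on C3, and C3 is joined by a triple bond to N1, which carries the formal positive charge. On the other side of N1 you find C8, a methylene end with the formal negative charge. In the other molecule C6 is the carbonyl carbon, doubly bonded to O7. C6 carries one hydrogen, and right next to it stands a stereocentre with a bromine and a methyl group.

Here is the reaction as drawn: `c1ccc([C:3]#[N+:1][CH2-:8])cc1.C[C@H](Br)[CH:6]=[O:7]>>C[C@H](Br)[C@@H:6]1[C:3](c2ccccc2)=[N:1][CH2:8][O:7]1`. As drawn, from left to right, this step is a 1,3-dipolar cycloaddition of a nitrile ylide to a carbonyl group.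

Now read the changes off both sides. Two bonds form, C3-C6 and C8-O7. C6-O7 drops to a single bond, and C3-N1 drops to a double bond. The product holds a five-membered ring with one oxygen and one nitrogen in it. The phenyl ring stays on C3, and the carbon with the bromine and the methyl group stays on C6.

What is open to you now is the path between these two drawings, and we will walk it from the reactant end. Two conventions for that walk. Here, energies are given in electronic energy at B3LYP-D3(BJ)/def2-SVP in the gas phase, unless something else is named, and a barrier is counted from the complex of the two partners. Also, by bond order is meant the Wiberg bond order in the IAO basis, by charge the IAO charge.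

Put your eye on C3 and C6, then on C8 and O7. 26% into the stretch of the path in which the bonds change, the electronic energy at B3LYP-D3(BJ)/def2-SVP in the gas phase stands at 2.4 kcal/mol above the complex of the two partners; C3-C6 is 2.26 Å long (bond order 0.27), C8-O7 is 2.58 Å long (0.10).

Where does the transition state lie? The transition state comes at 40% of the stretch of the path in which the bonds change. Judged by how far the bond changes have come at the transition state, 26% on average (under 40% early, over 60% late), the transition state is early; the per cent of the stretch says where it lies on the way, which is another measure.

How high is that saddle point? The climb comes out as a 3.1 kcal/mol barrier in electronic energy above the complex of the two partners at B3LYP-D3(BJ)/def2-SVP in the gas phase. Beside it stands a 3.5 kcal/mol barrier in electronic energy above the complex of the two partners at ωB97M-V/def2-TZVP//B3LYP-D3(BJ)/def2-SVP in the gas phase.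

Which of the two new bonds has come further at the saddle point? C3-C6 is further along than C8-O7 at the transition state.

Do C3-C6 and C8-O7 change together, or one after the other? Along the path C8-O7 lags behind C3-C6. Bond by bond, C3-C6 reaches half of its change at 51% of the stretch of the path in which the bonds change, and C8-O7 reaches half of its change at 68% of that stretch.

Turn once again to C3 and C6, and to C8 and O7. 98% into the stretch of the path in which the bonds change, the electronic energy at B3LYP-D3(BJ)/def2-SVP in the gas phase stands at 39.7 kcal/mol below the complex of the two partners; C3-C6 is 1.60 Å long (bond order 0.94), C8-O7 is 1.57 Å long (0.85). At 98% of that stretch the path is not yet at its end: the energy there lies 9.0 kcal/mol above the minimum at the product end of the path. For the step as drawn, the calculation finds a -48.7 kcal/mol reaction energy in electronic energy between the minima at the two ends of the path at B3LYP-D3(BJ)/def2-SVP in the gas phase. For steps of this kind the more reliable ωB97M-V/def2-TZVP puts the reaction energy about 7 kcal/mol lower than B3LYP-D3(BJ)/def2-SVP does, which would make it about -56 kcal/mol for this step.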